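`c1cc([C:6]([CH:9]=[C:4]=[O:2])=[O:10])co1.[CH:8]#[CH:1]>>c1cc(-[c:6]2[cH:9][c:4](=[O:2])[cH:1][cH:8][o:10]2)co1`

`CC(=O)OC[C:6](=[O:10])[CH:9]=[C:4]=[O:2].[CH:8]#[CH:1]>>CC(=O)OC[c:6]1[o:10][cH:8][cH:1][c:4](=[O:2])[cH:9]1`

The two reactions shown share their class: either one, taken from left to right as drawn, is a [4+2] cycloaddition of an alpha-oxoketene with an alkyne to a 4H-pyran-4-one.

What stays the same in both reactions is the reacting chain and its partner. Each left-hand side holds two molecules: the alkyne, with C8 and C1 joined by a triple bond, and a ketene whose C9 carries the ketone carbon C6, with O10 on C6 and O2 on C4. Each right-hand side is one molecule, built on a six-membered ring with one ring oxygen. Around that ring stand O10, C8, C1, C4, C9 and C6, and O2 sits on C4 as a carbonyl oxygen. The right-hand side has two bonds that the left-hand side lacks: O10-C8 and C4-C1. No bond between two labelled atoms is gone. O10-C6 drops to a single bond, C9-C4 drops to a single bond, C6-C9 rises to a double bond, and the triple bond C8-C1 becomes a double bond. The one changed group stands on C6 on both sides, so it sits directly on an atom whose bonds change. In the 3-furyl member it is a furan ring, bonded to C6 through a ring carbon. In the acetoxymethyl member it is a methylene carbon on C6 that carries the acetoxy oxygen.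

Two reaction energies within 1.0 kcal/mol of each other are too close to call; otherwise the more negative one is named as the lower; reactants and products keep their gas-phase structures, and the solvent model is applied to these in a single-point calculation; neither the kind of energy nor the level changes: each number is an electronic reaction energy at B3LYP-D3(BJ)/def2-SVP; both reaction energies are defined alike: the difference between the separate, relaxed molecules of the two sides, with the left-hand side subtracted.

In the gas phase, -64.9 kcal/mol is computed as the reaction energy of the 3-furyl member, -61.4 kcal/mol as that of the acetoxymethyl member; the two differ by 3.5 kcal/mol, with the 3-furyl member the lower.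

The 3-furyl member has a reaction energy of -63.5 kcal/mol in a conductor-like polarizable continuum model of acetonitrile, the acetoxymethyl member one of -61.0 kcal/mol: the 3-furyl member is lower in reaction energy by 2.5 kcal/mol.

Subtracting the 3-furyl member's reaction energy from the acetoxymethyl member's gives the energy of a formal exchange: the acetoxymethyl member's reaction forwards, the 3-furyl member's backwards.

The shifts from the gas phase to the conductor-like model of acetonitrile are +1.4 kcal/mol (the 3-furyl member) and +0.4 kcal/mol (the acetoxymethyl member); the difference was +3.5 kcal/mol and becomes +2.5 kcal/mol: a change of 1.0 kcal/mol.

For this class the count runs over 333 pairs, which draw on 229 reactions: by size, reaction energies shift by 0.9 kcal/mol in the median and differences change by 0.4 kcal/mol; eight in ten differences change by no more than 1.1 kcal/mol; ranking is possible in the gas phase for 217 pairs: in the conductor-like model of acetonitrile the ranking comes out the same in 196, opposite in 1, too close to call in 20; this pair was itself counted.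

For one more pair from the class, take the difference in the conductor-like model of acetonitrile to be its value in the gas phase: within 1.1 kcal/mol of that value eight times out of ten; in 196 of the 217 ranked pairs the lower member stays the same; for a single reaction energy the median shift is 0.9 kcal/mol, two times the difference's 0.4 kcal/mol or more; the counts compare one setting with the other and give no verdict on the continuum model.

The rule, applied to this pair, misses by 1.0 kcal/mol, within the 1.1 kcal/mol allowed; in the gas phase as in the conductor-like model of acetonitrile, the lower reaction energy belongs to the 3-furyl member.

How often such an estimate holds was counted on some computed cases of the class; for further cases it may hold less often.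

The gas-phase reaction energies are better taken from ωB97M-V/def2-TZVP, which on the same geometries gives -57.4 kcal/mol for the 3-furyl member and -56.4 kcal/mol for the acetoxymethyl member. By those values the two reaction energies are too close to rank. In acetonitrile, by the same solvent shifts as above, they become -56.0 kcal/mol for the 3-furyl member and -56.0 kcal/mol for the acetoxymethyl member, so there the two reaction energies are too close to rank.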